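A: Here is the molecule: `C=CC(=O)[N:7]1[CH2:3][CH2:6][CH2:4][C@H:1]([c:2]2cnc(N)c3c(-c4ccc(Oc5ccccc5)cc4)csc32)[CH2:5]1`. Start at the far end, with a phenyl ring, an ether oxygen and then another benzene ring, which bonds at its para position to a thiophene.

B: That thiophene is fused to a pyridine ring, which carries an amino group beside its ring nitrogen. Further round that ring, aromatic carbon C2 bonds to C1, and C1 belongs to the saturated ring.

A: From C1 the saturated ring runs through C5, N7, C3, C6 and C4, then back to C1. N7 carries the acryloyl group, a carbonyl joined to a vinyl group.

B: What happens here is a piperidine ring moving out of its chair.

A: Where does C2 sit at the start, and what shape does the ring reach?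

B: The neural network potential OrbMol v2 supplied both geometries and energies. Take the start first, then the destination. The chair is the one in which C2 on C1 is equatorial. The ring begins as a chair and finishes as a boat-like form.

A: Does N7 change its geometry, with the acryloyl group on it?

B: The angle sum at N7 moves from about 360° through 360° at the saddle to about 360°.

A: How deep is the ring's pucker along the path?

B: In the chair the total pucker of the ring is 0.56 Å, at the transition state 0.56 Å, in the boat-like form 0.73 Å.

A: What does the move cost?

B: Barriers start from the starting minimum, as gas-phase electronic energy.

A: The climb costs a 5.5 kcal/mol barrier.

B: One starting conformer stands behind the barrier.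

A: And the boat-like form?

B: The end lies 2.9 kcal/mol above the start. That leaves 2.6 kcal/mol for the reverse step.

A: What stands behind those energies?

B: The potential imitates ωB97M-V/def2-TZVPD.

A: And what lies past the boat-like form?

B: This is the first leg of a ring inversion; the way on to the other chair was not computed.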